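The forecaster pictured a single hydrogen transfer as soon as it saw `[CH2:4]=[CH:8]/[CH:9]=[CH:2]\[C@@H:6](C)c1ccc(F)cc1` set beside `[CH3:4]/[CH:8]=[CH:9]\[CH:2]=[C:6](\C)c1ccc(F)cc1`. The drawn structures give the frame. H6 sits on C6, a saturated carbon that also carries a methyl group and the fluorophenyl ring, and C6 is joined through C2, C9 and C8 to the terminal methylene carbon C4. On the way to the product H6-C6 breaks and H6-C4 forms. C6-C2 rises to a double bond and C2-C9 drops to a single bond. C9-C8 rises to a double bond and C8-C4 drops to a single bond. The labelled reaction is `C[C@@H:6](c1ccc(F)cc1)/[CH:2]=[CH:9]\[CH:8]=[CH2:4]>>C/[C:6](c1ccc(F)cc1)=[CH:2]/[CH:9]=[CH:8]\[CH3:4]`.

The forecaster reasoned that a hydrogen shift of this kind should be demanding, because the hydrogen would have to cross the distance between the two carbon ends. It reasoned that the methyl group and the aryl ring on C6 should help the hydrogen to leave, so that the barrier would come down somewhat from that of an unsubstituted chain. The forecaster thought the product would be the more stable side, since the new double bond at C6 would be conjugated with the ring and with the rest of the chain. The forecaster concluded that the transition state should therefore come before the midpoint of the transfer. The breaking bond was expected to be only partly stretched there, and the forming bond was expected to be the longer of the two.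

The geometry of the saddle point comes before any energy. In the optimised structure the forming contact is H6-C4 at 1.44 Å at the transition state, against H6-C4 at 1.10 Å at the product end of the path. For this contact, the blind forecast of 1.50 Å for H6-C4 at the transition state is 0.06 Å longer than the calculated value and counts as a hit. The bond that is given up starts as H6-C6 at 1.10 Å at the reactant end of the path, and the saddle point has H6-C6 at 1.45 Å at the transition state. The forecast of 1.36 Å for H6-C6 is 0.09 Å shorter than the calculated value and counts as a hit.

How far the transfer has come is a matter of bond orders; the bond orders are of Wiberg's kind, in the IAO basis and the charges are IAO charges, at B3LYP-D3(BJ)/def2-SVP. The computed values are H6-C4 with a bond order of 0.46 at the transition state and H6-C6 with a bond order of 0.45. Along the carbon chain the calculation finds C6-C2 with a bond order of 1.29, C2-C9 with a bond order of 1.51 and C9-C8 with a bond order of 1.41, and the remaining link is C8-C4 with a bond order of 1.41. Expressed as progress, H6-C4 has made 48% of its change in bond order, and H6-C6 has made 52% of its change in bond order. The same analysis yields a synchronicity of 0.96 at the transition state. On the place of the saddle point along the path: the blind forecast that the transition state would be early does not hold: the saddle point is central.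

The migrating atom carries 0.13 e on H6 at the reactant end of the path and 0.13 e on H6 at the transition state.

The energies remain, and a convention is needed for them: what follows is electronic energy at ωB97M-V/def2-TZVP on geometries from B3LYP-D3(BJ)/def2-SVP in the gas phase wherever nothing else is named, with each barrier counted from the minimum at the reactant end of the path. Between the two ends the calculation gives a -5.7 kcal/mol reaction energy in electronic energy between the minima at the two ends of the path at ωB97M-V/def2-TZVP//B3LYP-D3(BJ)/def2-SVP in the gas phase. The medium was varied as well: going from the gas phase to the SMD (solvation model based on density) continuum model of toluene at B3LYP-D3(BJ)/def2-SVP, in electronic energy, moves the barrier, counted from the reactant at its lowest located minimum, by 0.4 kcal/mol, which counts as about the same. At the polar end of the media tried, going from the gas phase to the SMD (solvation model based on density) continuum model of acetonitrile at B3LYP-D3(BJ)/def2-SVP, in electronic energy, moves the barrier, counted from the reactant at its lowest located minimum, by 0.9 kcal/mol, which counts as about the same. The height of the saddle point depends on the functional and the basis set used on the fixed geometries. One of the hybrid treatments has a barrier of 32.4 kcal/mol in electronic energy above the minimum at the reactant end of the path at B3LYP-D3(BJ)/def2-TZVP//B3LYP-D3(BJ)/def2-SVP in the gas phase. Another functional leads to a barrier of 34.5 kcal/mol in electronic energy above the minimum at the reactant end of the path at M06-2X/6-31G(d)//B3LYP-D3(BJ)/def2-SVP in the gas phase. The reference treatment of this discussion arrives at a barrier of 35.7 kcal/mol in electronic energy above the minimum at the reactant end of the path at ωB97M-V/def2-TZVP//B3LYP-D3(BJ)/def2-SVP in the gas phase. Against that figure, the blind forecast of 32.0 kcal/mol for the barrier in electronic energy above the minimum at the reactant end of the path at ωB97M-V/def2-TZVP//B3LYP-D3(BJ)/def2-SVP in the gas phase lies 3.7 kcal/mol under the calculated value.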